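`CC(=O)[N-:2]/[N+:3](C)=[N:8]/C(F)F.C[C:4]#[CH:5]>>CC(=O)[N:2]1[N:3](C)[N:8](C(F)F)[C:4](C)=[CH:5]1`

`CC(=O)[N-:2]/[N+:3](C)=[N:8]/C(F)F.Cl[C:4]#[CH:5]>>CC(=O)[N:2]1[N:3](C)[N:8](C(F)F)[C:4](Cl)=[CH:5]1`

The two reactions shown share their class: either one, taken from left to right as drawn, is a 1,3-dipolar cycloaddition of an azimine to an alkyne.

Same in both: the left-hand side of the methyl member and of the chloro member holds one and the same azimine, `CC(=O)[N-:2]/[N+:3](C)=[N:8]/C(F)F`. Its chain runs N2, N3, N8. N2 carries the acetyl group and the formal negative charge, N3 carries a methyl group and the formal positive charge, N8 carries the difluoromethyl group, and N8-N3 is drawn double. Beside it on that side stands a terminal alkyne, with C4 triple-bonded to C5 and a hydrogen on C5. The right-hand side of each member is one neutral molecule, a five-membered ring of N2, N3, N8, C4 and C5. Note to self: two bonds form, N8-C4 and N2-C5. No bond between two atoms is gone. N8-N3 drops to a single bond, C4-C5 is triple on the left and double on the right, and the formal charges on N2 and N3 are gone. The one group that differs is the one on C4: a methyl group in the methyl member, `[CH:5]#[C:4]C`, and a chlorine atom in the chloro member, `[CH:5]#[C:4]Cl`. On both sides it sits on C4 itself, an atom whose bonds change, and on the right that places it next to N8 and C5 in the ring.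

A reaction energy is, for both members, the difference between the separate, relaxed molecules of the two sides, left-hand side subtracted from right-hand side; a difference of 1.0 kcal/mol or less is too close to call; above that, the lower reaction energy is the more negative or less positive one; the same structures, those optimised at B3LYP-D3(BJ)/def2-SVP, are used at both levels; the four reaction energies are electronic energies, computed for the gas phase. At B3LYP-D3(BJ)/def2-SVP the reaction energy of the methyl member is -70.5 kcal/mol and that of the chloro member -71.0 kcal/mol: a difference of 0.5 kcal/mol, too close to call. At B3LYP-D3(BJ)/def2-TZVP, -60.8 kcal/mol is computed as the reaction energy of the methyl member, -62.0 kcal/mol as that of the chloro member, so that the chloro member lies 1.2 kcal/mol lower. The difference, the chloro member's reaction energy less the methyl member's, is what a formal exchange would cost or give: the chloro member's reaction forwards together with the methyl member's backwards. Between B3LYP-D3(BJ)/def2-SVP and B3LYP-D3(BJ)/def2-TZVP the shifts in reaction energy are +9.7 kcal/mol for the methyl member, +9.0 kcal/mol for the chloro member; the difference between the two changes by 0.7 kcal/mol, from -0.5 kcal/mol to -1.2 kcal/mol. In this class, where 570 pairs of 377 reactions are counted, signs aside, the median is 9.5 kcal/mol for a reaction energy's shift and 1.1 kcal/mol for a difference's change, and 1.8 kcal/mol bounds the change in eight pairs out of ten; ranking is possible at B3LYP-D3(BJ)/def2-SVP for 447 pairs: at B3LYP-D3(BJ)/def2-TZVP the ranking comes out the same in 411, opposite in none, too close to call in 36; this pair was itself counted. For a pair of the class that was not counted, the difference at B3LYP-D3(BJ)/def2-SVP is kept as the estimate at B3LYP-D3(BJ)/def2-TZVP, with 1.8 kcal/mol either way covering eight cases out of ten; the ranking is kept in 411 of 447 ranked pairs; one reaction energy alone shifts by 9.5 kcal/mol in the median, at least double the 1.1 kcal/mol of a difference; the 1.8 kcal/mol reflects how the differences scatter, not how accurate either level is. The rule, applied to this pair, misses by 0.7 kcal/mol, within the 1.8 kcal/mol allowed; no ranking can be given at B3LYP-D3(BJ)/def2-SVP; at B3LYP-D3(BJ)/def2-TZVP the chloro member is the lower.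

How often such an estimate holds was counted on some computed cases of the class; for further cases it may hold less often.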